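Question: when the six-membered ring `O=[S@@:8]1[CH2:7][C:9](c2ccccc2Cl)=[CH:5][CH2:1][O:4]1` gives up sulfur dioxide, which barrier is the lower one, that of the endo path or that of the exo path?

Read the ring first. S8 carries the exocyclic oxygen and is bonded to O4 and to C7. C7 is a methylene group next to C9, and C9 bears the chlorophenyl group and a double bond to C5. C5 is bonded to the methylene C1, and C1 is bonded to O4, which completes the ring of six atoms.

The reaction as drawn is `O=[S@@:8]1[CH2:7][C:9](c2ccccc2Cl)=[CH:5][CH2:1][O:4]1>>O=[S:8]=[O:4].Clc1ccccc1[C:9](=[CH2:7])[CH:5]=[CH2:1]`. Two bonds break, C7-S8 and C1-O4. S8 and O4 leave as sulfur dioxide, and the four carbons C7, C9, C5 and C1 remain in the diene `[CH2:1]=[CH:5][C:9](=[CH2:7])c1ccccc1Cl`. O4-S8 gains double-bond character, C7-C9 and C5-C1 rise to a double bond, and C9-C5 drops to a single bond.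

Both paths make these same changes, so the bonds do not tell them apart. The paths differ in the shape of the transition state, endo or exo. The endo path is drawn from `O=[S@@:8]1[CH2:7][C:9](c2ccccc2Cl)=[CH:5][CH2:1][O:4]1` and the exo path from `O=[S@:8]1[CH2:7][C:9](c2ccccc2Cl)=[CH:5][CH2:1][O:4]1`, but these two drawings are mirror images, and either enantiomer can take either path. On both paths the reacting atoms form a ring of six atoms at the transition state.

The forecaster reasoned that the endo arrangement would lay the sulfinyl oxygen over the developing diene. It reasoned that this would give a more compact and better overlapped transition state. The forecaster argued that the exo arrangement would lose that contact and would force the sulfur lone pair into the ring interior. The forecaster assumed that the chlorophenyl group on C9 would lie on the far side of the ring from sulfur and would not strongly separate the two paths. The forecaster expected that the endo transition state would be the lower of the two, and it guessed a definite size for the gap.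

What follows is electronic energy at ωB97M-V/def2-TZVP on geometries from B3LYP-D3(BJ)/def2-SVP in the gas phase wherever nothing else is named, with each barrier counted from the reactant at its lowest located minimum. On the ranking of the two barriers, the blind forecast that the endo path would have the lower barrier holds: the barrier in electronic energy above the reactant at its lowest located minimum at ωB97M-V/def2-TZVP//B3LYP-D3(BJ)/def2-SVP in the gas phase on the endo path, 24.4 kcal/mol, is lower than that on the exo path, 26.6 kcal/mol. The blind forecast of 2.5 kcal/mol for the gap by which the endo path would lie below the other, both barriers taken in electronic energy above the reactant at its lowest located minimum at ωB97M-V/def2-TZVP//B3LYP-D3(BJ)/def2-SVP in the gas phase, came out 0.3 kcal/mol too large, which counts as a hit.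

The endo path is favoured over the exo path, of the paths computed: the barrier in electronic energy above the reactant at its lowest located minimum at ωB97M-V/def2-TZVP//B3LYP-D3(BJ)/def2-SVP in the gas phase of the exo path lies 2.2 kcal/mol above that of the endo path.

How do the two transition states compare? For the progress of the bonds, by bond order is meant the Wiberg bond order in the IAO basis, by charge the IAO charge, at B3LYP-D3(BJ)/def2-SVP. Along the reaction coordinate, the transition state is central in both paths. Set side by side at that point, the two paths are about the same in the mean share of their change in bond order that the two breaking bonds have made, the charge on C7, the charge on C1, the charge on O4, the charge on S8 and the synchronicity, all at the transition state.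

Both paths end in the same pair of molecules. For the overall step, the reaction energy in electronic energy between the separate, relaxed molecules of the two sides at ωB97M-V/def2-TZVP//B3LYP-D3(BJ)/def2-SVP in the gas phase on the endo path, 10.1 kcal/mol, and that on the exo path, 10.2 kcal/mol, are about the same. The small gap between these reaction energies can only come from the conformers computed.

One further comparison concerns the energies on the geometry's own level: the barrier in electronic energy above the reactant at its lowest located minimum at B3LYP-D3(BJ)/def2-SVP in the gas phase on the exo path, 21.9 kcal/mol, is higher than that on the endo path, 19.6 kcal/mol.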